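`C[n:8]1[n:9][c:7](C2CC2)[o:4][c:5]1=O`

Two bonds have to break, C7-O4 and N8-C5, and no bond has to be made between atoms that are unconnected in the reactant: `C[n:8]1[n:9][c:7](C2CC2)[o:4][c:5]1=O>>C[N-:8][N+:9]#[C:7]C1CC1.O=[C:5]=[O:4]`. As drawn, from left to right, this step is a loss of carbon dioxide from a 1,3,4-oxadiazol-2(3H)-one to a nitrile imine. The reactant is one neutral molecule built on a five-membered ring of two nitrogens, two carbons and one oxygen, and it carries no formal charges. In that ring, O4 bridges C7 and C5. C5 also bears a carbonyl oxygen outside the ring and is bonded to N8. N8 carries a methyl group and is bonded to N9, and N9 closes the ring at C7, which bears a cyclopropyl group. The product side holds two separate molecules. One is carbon dioxide, with C5 at its centre between O4 and the former carbonyl oxygen; C5-O4 rises to a double bond. The other is the nitrile imine, an open chain running through N8, N9 and C7. It has a formal negative charge on N8 and a formal positive charge on N9, and C7-N9 is drawn there as a triple bond. Both levels are run on one set of geometries, from B3LYP-D3(BJ)/def2-SVP; by reaction energy is meant the difference between the separate, relaxed molecules of the two sides; electronic energies in the gas phase are used throughout. The reaction energy of this step is 51.7 kcal/mol at M06-2X/def2-TZVP, 53.4 kcal/mol at ωB97M-V/def2-TZVP; the shift is +1.7 kcal/mol. For this class (111 counted steps), the same change of level shifts the reaction energy by +2.5 kcal/mol in the median, by +1.6 kcal/mol to +3.8 kcal/mol in eight of ten; this step is among those counted and lies inside that span. Given a further step of the class, the estimate of the reaction energy at ωB97M-V/def2-TZVP is the value at M06-2X/def2-TZVP plus 2.5 kcal/mol, allowing 1.3 kcal/mol, as far as that span reaches from the median; such a margin covers the move from one level to the other and says nothing of the error left at the second. On this step: 51.7 kcal/mol plus 2.5 kcal/mol gives 54.2 kcal/mol; at ωB97M-V/def2-TZVP the calculation gives 53.4 kcal/mol; the two values lie 0.8 kcal/mol apart, inside the margin.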